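Student: What happens, bond by bond, in this step: `C[S@@:7](=[O:1])[S:6][CH2:3]c1ncco1>>C[S:7][OH:1].c1coc([CH:3]=[S:6])n1`?

Tutor: The bonds change in a ring of five reacting atoms, which runs H3, C3, S6, S7, O1 and back to H3. The step drawn here, read from left to right, is a syn elimination of a thiosulfinate over five centres, giving a thiocarbonyl compound and a sulfenic acid.

On the left stands one molecule, the thiosulfinate `C[S@@:7](=[O:1])[S:6][CH2:3]c1ncco1`. S7 is its sulfinyl sulfur, a stereocentre as drawn, and it carries O1 by a double bond. S6 is the second sulfur, linked to S7 and to C3. C3 is a methylene carbon: H3 is one of its two hydrogens, and its remaining substituent is an oxazole ring, attached through the ring carbon between the nitrogen and the oxygen.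

On the right stand two molecules. The sulfenic acid `C[S:7][OH:1]` has S7 as its sulfur and O1 as its hydroxyl oxygen, and S7 is no stereocentre there. The thiocarbonyl compound `[S:6]=[CH:3]c1ncco1` has C3 as its thiocarbonyl carbon and S6 as its sulfur.

One bond is new: H3-O1 forms. Two bonds are gone: C3-H3 breaks, and S6-S7 breaks. Two more differ between the drawings: C3-S6 rises to a double bond, and S7-O1 drops to a single bond.

The level is B3LYP-D3(BJ)/def2-SVP in the gas phase, for geometries and harmonic frequencies too; the two reaction energies told here are taken between the separate, relaxed molecules of the two sides, as the product side's energy less the reactant side's; the class is one in which one molecule becomes two; free energies are for ideal gases at 298.15 K, each species at 1 atm. This step has an electronic reaction energy of 16.2 kcal/mol; in free energy it stands at 1.7 kcal/mol: a correction of -14.5 kcal/mol. One molecule ends as two, so vibration has turned into free motion: the entropy term alone comes to -12.8 kcal/mol; the rest of the correction, -1.7 kcal/mol, is zero-point energy and thermal enthalpy. Over 8,144 computed steps of every class in which one molecule becomes two (up to 24 non-hydrogen atoms), the median of the corrections is -15.1 kcal/mol and four in five fall between -17.1 kcal/mol and -13.3 kcal/mol; a step of an unknown class can go by this: take 15.1 kcal/mol off its electronic reaction energy, give or take 2.0 kcal/mol. The margin is too narrow for some kinds of splitting, though, which take off about 18 kcal/mol. Narrowed to this class (83 counted steps) the median correction is -14.2 kcal/mol and four in five fall between -15.4 kcal/mol and -13.5 kcal/mol; this step's own correction lies inside that range. The reaction energy in free energy of a further step of this class is estimated by its electronic reaction energy less 14.2 kcal/mol, the margin being 1.2 kcal/mol, that range's farthest reach from its median; the two margins come from how far the corrections scatter; the error of the level itself is in neither. For this step the coarser estimate is 1.1 kcal/mol, the computed value 1.7 kcal/mol: 0.6 kcal/mol away, inside the coarser rule's margin of 2.0 kcal/mol. With the class's median instead, 16.2 kcal/mol less 14.2 kcal/mol makes 2.0 kcal/mol, 0.3 kcal/mol away from the computed 1.7 kcal/mol, inside the class's margin of 1.2 kcal/mol; on this step the class's rule is the closer of the two.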